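How high is the barrier of the step `c1cncc(-[n:4]2[n:1][cH:5][n:3][n:8]2)c1>>c1cncc([N-:4][N+:1]#[CH:5])c1.[N:3]#[N:8]`, and what does its transition state look like? The forecaster could see the structures, the bonds that change, the level, the medium and what was asked, and it could see no number of the calculation. The step drawn here, read from left to right, is a loss of dinitrogen from a 2-substituted tetrazole to a nitrile imine.

The reactant holds a ring of five atoms, four of them nitrogen, in the order N4, N1, C5, N3, N8. The pyridine ring stands on N4, and C5 carries the one hydrogen of the five-membered ring. Two bonds break, C5-N3 and N4-N8. N3 and N8 leave as dinitrogen, while N4, N1 and C5 stay on the pyridine ring as an open chain, with a formal negative charge on N4 and a formal positive charge on N1.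

The forecaster reasoned that the ring is stabilised and that the nitrile imine is a high-energy species, even with dinitrogen as a very stable leaving fragment. It expected the step to be strongly uphill in electronic energy for these reasons. The pyridyl group on N4 should spread the developing negative charge there and help a little. The hydrogen on C5 should give the carbon end no help. The forecaster inferred the height of the barrier from these points. An uphill step should have a transition state that resembles the products more than the reactant. The forecaster expected both breaking bonds to be stretched past the middle of their cleavage. The forecaster expected C5-N3 to be the longer of the two, since the carbon end should relax readily while the aryl-bearing nitrogen should keep hold of its partner. It concluded that the transition state should be late.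

Now the energies. The setting, unless another is named: electronic energy, PBE0-D3(BJ)/def2-SVP//B3LYP-D3(BJ)/def2-SVP, the gas phase, with a barrier measured from the minimum at the reactant end of the path. For the overall step the calculation has a reaction energy of 28.4 kcal/mol in electronic energy between the minima at the two ends of the path at PBE0-D3(BJ)/def2-SVP//B3LYP-D3(BJ)/def2-SVP in the gas phase. Five levels give the height of the climb. With the saddle point and the minima on both sides kept as optimised at B3LYP-D3(BJ)/def2-SVP, the barrier in electronic energy above the minimum at the reactant end of the path in the gas phase comes to 39.2 kcal/mol at B3LYP-D3(BJ)/def2-SVP, 39.0 kcal/mol at B3LYP/6-31G(d), 47.1 kcal/mol at ωB97M-V/def2-TZVP, 46.6 kcal/mol at ωB97X-D/6-311+G(d,p) and 47.9 kcal/mol at PBE0-D3(BJ)/def2-SVP. The blind forecast of 44.0 kcal/mol for the barrier in electronic energy above the minimum at the reactant end of the path at PBE0-D3(BJ)/def2-SVP//B3LYP-D3(BJ)/def2-SVP in the gas phase was 3.9 kcal/mol too low.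

The geometry of the saddle point comes next. The optimised structure has a single imaginary frequency of 476i cm-1. C5-N3 makes up 94% of the stretching of the two breaking bonds in the imaginary mode, and N4-N8 makes up 6% of the stretching of the two breaking bonds in the imaginary mode. The carbon-nitrogen bond that breaks runs from a C5-N3 distance of 1.36 Å at the reactant end of the path to a C5-N3 distance of 1.77 Å at the transition state. The forecast of 2.10 Å for C5-N3 was 0.33 Å too long. The nitrogen-nitrogen bond that breaks runs from an N4-N8 distance of 1.33 Å at the reactant end of the path to an N4-N8 distance of 2.29 Å at the transition state. The forecast of 2.00 Å for N4-N8 was 0.29 Å too short.

Bond orders are Wiberg bond orders in the IAO basis and charges are IAO charges, at B3LYP-D3(BJ)/def2-SVP. How far have the bonds come by this point? The structure has C5-N3 with a bond order of 0.54 at the transition state and N4-N8 with a bond order of 0.26. Among the bonds that stay, it has C5-N1 with a bond order of 1.90 and N8-N3 with a bond order of 2.57. The path runs in two stages through a single transition state, with no minimum between them, and along the path C5-N3 lags behind N4-N8. In terms of progress, C5-N3 has made 60% of its change in bond order at the transition state, and N4-N8 has made 80% of its change in bond order. The two breaking bonds have made 70% of their change in bond order on average. The blind forecast that the transition state would be late holds: the transition state is late. On the same geometries the more reliable ωB97M-V/def2-TZVP gives this step a reaction energy of +19.7 kcal/mol.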